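I begin with the drawing: `C1C(NC=C([C@@H]1c1ccc(cc1)F)C(=O)N(c1c(cc(c(OCCO)[c:9]1)Cl)C)C[CH:8]=[CH2:2])=O>>Fc1ccc([C@H]2C(C(=O)N3C[CH:8][CH2:2][c:9]4c3c(C)cc(c4OCCO)Cl)=CNC(C2)=O)cc1`.

C9 is the aryl radical carbon. One ring neighbour of C9 carries the hydroxyethoxy group. The other ring neighbour carries the amide nitrogen. That nitrogen bears two further groups. One is a carbonyl group, which links it to a six-membered lactam ring with a fluorophenyl substituent. The other is the allyl group. I read the allyl group outward from the nitrogen: a methylene, then C8, then C2. C8 is the inner alkene carbon. C2 is the terminal alkene carbon, and it holds two hydrogens and nothing else.

In kind, the step is an attack of an aryl radical on an allyl group that closes a six-membered ring.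

Now I list the changes. C2-C9 forms. C2-C8 becomes a single bond. In the product the radical is drawn on C8.

My questions come next. How close are C2 and C9 in the transition structure? How much has C2-C8 stretched there? How high is the barrier? Where does the step finish?

I take the lengths one picture at a time. The reactant has C2-C8 of length 1.32 Å at the reactant end. The transition state has a C2-C9 distance of 2.28 Å at the saddle, beside C2-C8 of length 1.35 Å in the transition state. The product has C2-C9 measuring 1.51 Å in the path's last minimum, beside C2-C8 of length 1.49 Å at the product end of the path.

I am done with geometry, and I turn to the energies: the zero is the starting minimum, with gas-phase free energy (low modes treated after Grimme, 298 K, 1 atm).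

Both geometries and energies were computed with a neural network potential named OrbMol v2.

This ring closure has a 6.7 kcal/mol barrier. The step finishes with a reaction energy that comes to -36.2 kcal/mol between the path's two minima. The path was traced from one starting conformer. The potential aims to copy ωB97M-V in def2-TZVPD.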